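`COC(=O)O[C:9]1=[CH:3][C@H:2](C)[O:7][C:6](=O)[CH2:5]1`

Take the reactant as drawn, and begin with what sits on its ring: a methyl group and a hydrogen on C2, one hydrogen on C3, a methyl carbonate group joined through its oxygen to C9, two hydrogens on C5, and a carbonyl oxygen on C6. Here is the whole reaction with its labels: `COC(=O)O[C:9]1=[CH:3][C@H:2](C)[O:7][C:6](=O)[CH2:5]1>>COC(=O)O[C:9](/[CH:3]=[CH:2]\C)=[CH2:5].O=[C:6]=[O:7]`.

What kind of ring do you have in front of you? It has six atoms, C2, C3, C9, C5, C6 and O7. The carbonyl carbon C6 is joined to O7, and O7 is joined to C2, so the ring is a cyclic ester. It holds one carbon-carbon double bond, C9-C3, and the carbonate group stands on one end of that bond.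

Now read the two sides of the arrow. Which atoms leave? C6 and O7 go, with the carbonyl oxygen on C6, as carbon dioxide, `O=[C:6]=[O:7]`. For that to happen, you need two bonds to break: C5-C6 breaks and C2-O7 breaks. On the departing fragment, O7-C6 rises to a double bond.

And what becomes of the four carbons that stay, C5, C9, C3 and C2? They form an open chain. C5-C9 rises to a double bond, C3-C2 rises to a double bond, and C9-C3 drops to a single bond. So the one double bond of the ring gives way to two, and you get the diene `[CH2:5]=[C:9](/[CH:3]=[CH:2]\C)OC(=O)OC`. Its methylene end is C5, the carbonate group stays on C9, and the methyl group stays on C2.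

One step, then, with six bonds changing. How high is it?

No structure was relaxed in a solvent: each number there rests on single points at the gas-phase geometries and is set against the gas phase; energies are electronic, at B3LYP-D3(BJ)/def2-SVP, the barrier counted from the minimum at the reactant end of the path; 0.5 kcal/mol or less counts as about the same. The calculation gives this step a barrier of 40.9 kcal/mol in the gas phase. In acetonitrile the conductor-like model lowers the barrier by 3.3 kcal/mol and SMD lowers it by 2.7 kcal/mol. In toluene the conductor-like model lowers the barrier by 1.7 kcal/mol and SMD lowers it by 1.2 kcal/mol. Acetonitrile leaves the barrier 1.6 kcal/mol below where toluene leaves it, both in the conductor-like model. By charge is meant the IAO charge. The labelled atoms as drawn are the ring atoms C2, C3, C5, C6, O7 and C9: at them C5-C6 and C2-O7 break, C5-C9, C3-C2 and O7-C6 rise to double bonds, and C9-C3 drops to a single bond. The labelled atoms bear 0.21 e more charge, whatever its sign, at the transition state than at the reactant end of the path. Of every 100 steps computed alike whose labelled atoms bear over 0.10 e more charge, signs aside, at the transition state, acetonitrile in the conductor-like model lowers the barrier in 64, leaves it about the same in 20 and raises it in 16: this step is one of the 64 with the lower barrier; in SMD acetonitrile lowers this step's barrier.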